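`C1CC1[N+:1](=[CH2:4])[O-:2].CCCC[C:6]#[CH:3]`

Let us draw the ring of five reacting atoms on the board: C4, N1, O2, C6 and C3, closing back on C4 at the saddle point. Here is the step they belong to: `C1CC1[N+:1](=[CH2:4])[O-:2].CCCC[C:6]#[CH:3]>>CCCC[C:6]1=[CH:3][CH2:4][N:1](C2CC2)[O:2]1`.

The step drawn here, read from left to right, is a 1,3-dipolar cycloaddition of a nitrone to an alkyne.

Now we read the left side. N1 carries a formal plus charge, a three-membered carbon ring, O2 with a formal minus charge, and the methylene carbon C4 by a double bond. On the other molecule, C3 is the terminal alkyne carbon with its hydrogen, and C6 carries the butyl chain. Two bonds form: C4-C3 and O2-C6. C4-N1 drops to a single bond, and C3-C6 drops to a double bond. The product as drawn is a ring of five atoms, with its double bond between C6 and C3, the butyl chain on C6 and the three-membered ring on N1.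

We locate the saddle point and the minima on both sides by optimising at B3LYP-D3(BJ)/def2-SVP. Every other level we bring in is a single point on those geometries, and the atoms stay where that optimisation put them. What do we want to know? How high is the barrier at the geometry's own level, and what does each of the other levels do to that figure? How far does the reaction energy differ from level to level?

Let us fix our convention: unless something else is named, barriers are counted from the separated molecules and given in electronic energy, in the gas phase, at B3LYP-D3(BJ)/def2-SVP.

We take the shifts ahead of the barriers themselves, one level at a time. We begin with a swap of basis set alone, and set against B3LYP-D3(BJ)/def2-SVP, B3LYP-D3(BJ)/6-31G(d)//B3LYP-D3(BJ)/def2-SVP moves the barrier, counted from the separated molecules, by 0.9 kcal/mol: the two values count as about the same; both barriers are in electronic energy in the gas phase. Then functional and basis set both change, and set against B3LYP-D3(BJ)/def2-SVP, M06-2X/def2-TZVP//B3LYP-D3(BJ)/def2-SVP raises the barrier, counted from the separated molecules, by 6.1 kcal/mol; both barriers are in electronic energy in the gas phase. The next level also differs from the geometry's own in both respects, and set against B3LYP-D3(BJ)/def2-SVP, ωB97M-V/def2-TZVP//B3LYP-D3(BJ)/def2-SVP raises the barrier, counted from the separated molecules, by 4.8 kcal/mol; both barriers are in electronic energy in the gas phase. Our remaining level keeps the basis set of the geometry's level and takes another functional, and set against B3LYP-D3(BJ)/def2-SVP, ωB97X-D/def2-SVP//B3LYP-D3(BJ)/def2-SVP raises the barrier, counted from the separated molecules, by 2.5 kcal/mol; both barriers are in electronic energy in the gas phase.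

With the shifts on the board, we write down the barriers in the same order of levels, with the geometry's own level at the head of the line. On the geometries optimised at B3LYP-D3(BJ)/def2-SVP, the saddle point's and those of the minima on both sides, the barrier in electronic energy above the separated molecules in the gas phase comes to 8.7 kcal/mol at B3LYP-D3(BJ)/def2-SVP, 7.8 kcal/mol at B3LYP-D3(BJ)/6-31G(d), 14.8 kcal/mol at M06-2X/def2-TZVP, 13.5 kcal/mol at ωB97M-V/def2-TZVP and 11.2 kcal/mol at ωB97X-D/def2-SVP.

Now the other end of the path, in a row of its own, the product against the starting molecules. The step comes with a -51.9 kcal/mol reaction energy at B3LYP-D3(BJ)/def2-SVP in the gas phase, in electronic energy, between the separate, relaxed molecules of the two sides. Beside it we place a -54.0 kcal/mol reaction energy at B3LYP-D3(BJ)/6-31G(d)//B3LYP-D3(BJ)/def2-SVP in the gas phase, in electronic energy, between the separate, relaxed molecules of the two sides. The next two entries are a -49.7 kcal/mol reaction energy at M06-2X/def2-TZVP//B3LYP-D3(BJ)/def2-SVP in the gas phase, in electronic energy, between the separate, relaxed molecules of the two sides and a -53.0 kcal/mol reaction energy at ωB97M-V/def2-TZVP//B3LYP-D3(BJ)/def2-SVP in the gas phase, in electronic energy, between the separate, relaxed molecules of the two sides. The row closes with a -57.6 kcal/mol reaction energy at ωB97X-D/def2-SVP//B3LYP-D3(BJ)/def2-SVP in the gas phase, in electronic energy, between the separate, relaxed molecules of the two sides.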